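How close did a forecast from the drawn structures alone come to the calculated barrier and transition state of this step?

Let us go through it slowly, and begin with what the forecaster could see, and what not. It saw the two structures, the bonds that change, the level, the medium and what was asked. It saw no number of the calculation. You and I start where it started, with the reaction as drawn: `COC(=O)[N-:8][N+:4](C)=[CH2:1].FC(F)(F)OC[C:3]#[CH:2]>>COC(=O)[N:8]1[N:4](C)[CH2:1][C:3](COC(F)(F)F)=[CH:2]1`.

The step drawn here, read from left to right, is a 1,3-dipolar cycloaddition of an azomethine imine to an alkyne.

Here partner A is `[CH2:1]=[N+:4](C)[N-:8]C(=O)OC`, which bears C1, N4 and N8, and partner B is `[CH:2]#[C:3]COC(F)(F)F`, which bears C2 and C3. Read the drawing atom by atom. In partner A, C1 is a methylene end joined by a double bond to N4, which carries a methyl group and the positive formal charge. N8 is bonded to N4 and bears the negative formal charge and an ester group. In partner B, C2 and C3 share the triple bond; C2 is the terminal carbon, and C3 carries a methylene with a trifluoromethoxy group. Two bonds form, C1-C3 and N8-C2, and a five-membered ring closes. In the drawn product C1-N4 drops to a single bond, and C3-C2 is a double bond.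

Now follow the forecaster's reasoning. The forecaster reasoned that the ester on N8 would reduce the nucleophilicity of that nitrogen. It expected that to raise the barrier, and it judged the alkyne to be only weakly activated. The forecaster judged the height of the barrier above the complex of the two partners from these two points.

The forecaster argued that the group on C3 would polarize the alkyne and make C2 the better site for attack. It reasoned that N8 would be the nucleophilic end of partner A, so N8-C2 should be the more advanced bond. The forecaster expected C1-C3 to lag at the substituted carbon C3. It assumed that a forming carbon-carbon bond would stay somewhat longer when it lags, and it guessed N8-C2 to be the shorter of the two. It pictured the alkyne already bent and both bonds still long at the saddle point, and it concluded that the transition state would be central between reactants and product.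

Let us take the calculation one item at a time. The setting, unless another is named: free energy (harmonic, 1 M), ωB97M-V/def2-TZVP//B3LYP-D3(BJ)/def2-SVP, the gas phase, with a barrier measured from the complex of the two partners. The path runs in one stage. For the step the calculation arrives at a barrier that comes to 12.4 kcal/mol in free energy (harmonic, 1 M) above the complex of the two partners at ωB97M-V/def2-TZVP//B3LYP-D3(BJ)/def2-SVP in the gas phase. The blind forecast of 22.0 kcal/mol for the barrier in free energy (harmonic, 1 M) above the complex of the two partners at ωB97M-V/def2-TZVP//B3LYP-D3(BJ)/def2-SVP in the gas phase came out 9.6 kcal/mol too high.

Next comes the saddle point itself. The optimised structure has C1-C3 at 2.40 Å at the transition state. The forecast of 2.30 Å for C1-C3 came out 0.10 Å too short, which counts as a hit. The other forming bond comes in with N8-C2 at 2.16 Å. The forecast of 2.20 Å for N8-C2 came out 0.04 Å too long, which counts as a hit. For scale, the finished ring has C1-C3 at 1.52 Å at the product end of the path and N8-C2 at 1.39 Å.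

One convention before we go on: by bond order is meant the Wiberg bond order in the IAO basis, by charge the IAO charge, at B3LYP-D3(BJ)/def2-SVP. How much charge has crossed between the partners? Partner A has given up 0.10 e of charge at the transition state, and partner B has taken up 0.10 e of charge at the transition state. Look at the orbitals of the partners as well: the calculation has the HOMO of partner A at -6.0 eV at B3LYP-D3(BJ)/def2-SVP and the LUMO of partner B at 0.0 eV at B3LYP-D3(BJ)/def2-SVP. The gap from the HOMO of partner A to the LUMO of partner B at B3LYP-D3(BJ)/def2-SVP, 6.1 eV, is smaller than the gap from the HOMO of partner B to the LUMO of partner A at B3LYP-D3(BJ)/def2-SVP, 6.4 eV.

What does it cost to bend the partners? The electronic distortion energy of partner A at B3LYP-D3(BJ)/def2-SVP in the gas phase, 6.6 kcal/mol, is smaller than that of partner B, 8.6 kcal/mol. Set against that stands an electronic interaction energy of -17.9 kcal/mol between the two distorted partners at the transition state at B3LYP-D3(BJ)/def2-SVP in the gas phase. The step as a whole carries a -57.3 kcal/mol reaction energy in free energy (harmonic, 1 M) between the minima at the two ends of the path at ωB97M-V/def2-TZVP//B3LYP-D3(BJ)/def2-SVP in the gas phase.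

The last question is where the transition state stands on the path. The two forming bonds carry a C1-C3 bond order of 0.23 at the transition state and an N8-C2 bond order of 0.29. The multiple bonds of the partners carry a C1-N4 bond order of 1.48 and a C3-C2 bond order of 2.53. C1-C3 has covered 23% of the way to its product bond order, and N8-C2 has covered 25% of the way to its product bond order. The two forming bonds have made 24% of their change in bond order on average. The blind forecast that the transition state would be central does not hold: this is an early transition state.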